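I start with the drawn structures. The first partner is `C[C:3]#[N+:1][O-:6]`. C3 carries a methyl group and is triply bonded to N1. N1 bears a formal positive charge, and O6 next to it a formal negative one. The second partner is `O=C1C=CC(=O)N1C[CH:9]=[CH2:2]`. C2 is a terminal methylene end. C9 beside it holds one hydrogen and a methylene group that leads to the nitrogen of a five-membered imide ring. That ring has a double bond of its own between two carbonyl groups, and it stays as drawn.

Now the product, `C[C:3]1=[N:1][O:6][C@@H:9](CN2C(=O)C=CC2=O)[CH2:2]1`. C3-C2 forms. O6-C9 forms. Two bonds form, and none breaks. C3-N1 drops to a double bond. C2-C9 drops to a single bond. At the transition state the reacting atoms form a ring of five atoms. I commit to that and move on.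

How high is the barrier? And from where do I count it? I fix a convention: unless something else is named, an energy here is an electronic energy at ωB97M-V/def2-TZVP on geometries from B3LYP-D3(BJ)/def2-SVP in the gas phase, and a barrier is counted from the separated molecules.

With that zero the saddle point stands at an 11.4 kcal/mol barrier in electronic energy above the separated molecules at ωB97M-V/def2-TZVP//B3LYP-D3(BJ)/def2-SVP in the gas phase.

There is a second starting point to try. What does the count give from there? The climb comes out as an 18.5 kcal/mol barrier in electronic energy above the complex of the two partners at ωB97M-V/def2-TZVP//B3LYP-D3(BJ)/def2-SVP in the gas phase.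

How far apart are the two zeros at the level of the geometry itself? There, counted from the complex of the two partners the barrier in electronic energy at B3LYP-D3(BJ)/def2-SVP in the gas phase is 9.2 kcal/mol higher than counted from the separated molecules. One caution: in a basis of this size each partner borrows the other's basis functions once the two are close, which lowers the complex and the transition state by a few kcal/mol against the separated molecules (basis-set superposition).

Next I keep the geometries and change the level. What does each one give? Side by side, with the saddle point and the minima on both sides kept as optimised at B3LYP-D3(BJ)/def2-SVP, the barrier in electronic energy above the separated molecules in the gas phase comes to 6.2 kcal/mol at B3LYP-D3(BJ)/def2-SVP, 12.2 kcal/mol at B3LYP/6-31G(d), 6.8 kcal/mol at PBE0-D3(BJ)/def2-SVP, 10.5 kcal/mol at ωB97X-D/def2-SVP and 11.4 kcal/mol at ωB97M-V/def2-TZVP.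

I take the shifts one at a time. Set against B3LYP-D3(BJ)/def2-SVP, B3LYP/6-31G(d)//B3LYP-D3(BJ)/def2-SVP raises the barrier, counted from the separated molecules, by 6.0 kcal/mol, both in electronic energy in the gas phase. Set against B3LYP-D3(BJ)/def2-SVP, PBE0-D3(BJ)/def2-SVP//B3LYP-D3(BJ)/def2-SVP moves the barrier, counted from the separated molecules, by 0.5 kcal/mol, which counts as about the same, both in electronic energy in the gas phase. Set against B3LYP-D3(BJ)/def2-SVP, ωB97X-D/def2-SVP//B3LYP-D3(BJ)/def2-SVP raises the barrier, counted from the separated molecules, by 4.3 kcal/mol, both in electronic energy in the gas phase.

The medium is left. What does a continuum do to the same saddle point? For toluene, going from the gas phase to a conductor-like polarizable continuum model of toluene at B3LYP-D3(BJ)/def2-SVP, in electronic energy, raises the barrier, counted from the separated molecules, by 1.7 kcal/mol. In the other toluene model, going from the gas phase to the SMD (solvation model based on density) continuum model of toluene at B3LYP-D3(BJ)/def2-SVP, in electronic energy, raises the barrier, counted from the separated molecules, by 2.3 kcal/mol. For acetonitrile, going from the gas phase to a conductor-like polarizable continuum model of acetonitrile at B3LYP-D3(BJ)/def2-SVP, in electronic energy, raises the barrier, counted from the separated molecules, by 3.1 kcal/mol. And finally, going from the gas phase to the SMD (solvation model based on density) continuum model of acetonitrile at B3LYP-D3(BJ)/def2-SVP, in electronic energy, raises the barrier, counted from the separated molecules, by 3.0 kcal/mol.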